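`C[C-:2]1C[C@H:6]([OH:9])[N:5]=[O+:3]1`

Bonds to make and break, that is where I start. C2-O9 forms. C6-O9 breaks. The hydroxyl group on C6 leaves that carbon and ends on C2. I write the step down to keep the labels straight: `C[C-:2]1C[C@H:6]([OH:9])[N:5]=[O+:3]1>>C[C:2]1([OH:9])C[CH:6]=[N:5][O:3]1`.

Now the reactant, `C[C-:2]1C[C@H:6]([OH:9])[N:5]=[O+:3]1`. It is a ring of five atoms. C2 bears a methyl group and a formal negative charge. O3 next to it bears a formal positive charge and is drawn with a double bond to N5. C6 holds the hydroxyl group and is bonded to N5. One methylene carbon links C2 and C6.

Now the product, `C[C:2]1([OH:9])C[CH:6]=[N:5][O:3]1`. Both formal charges are gone. C2 holds the methyl group and the hydroxyl group. C6-N5 rises to a double bond, and N5-O3 drops to a single bond. O9 keeps its hydrogen on both sides of the arrow.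

At the saddle point the reacting atoms form a ring of four atoms. I note that and move on.

I need an energy convention now. Here the level is B3LYP-D3(BJ)/def2-SVP in the gas phase and the energies are given in electronic energy, unless something else is named; a barrier is counted from the minimum at the reactant end of the path. The saddle point and both minima were optimised there, and every other level is a single point on those geometries.

My questions are these. How much does the barrier move when the level changes? Which way does each change go? What does the dispersion term do?

I take the dispersion term to begin with: at B3LYP-D3(BJ)/def2-SVP, in electronic energy, the D3(BJ) dispersion term moves the barrier, counted from the minimum at the reactant end of the path, by 0.7 kcal/mol, which counts as about the same.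

Next I change both the method and the basis set. For this saddle point, in electronic energy in the gas phase, the change from B3LYP-D3(BJ)/def2-SVP to M06-2X/def2-TZVP//B3LYP-D3(BJ)/def2-SVP raises the barrier, counted from the minimum at the reactant end of the path, by 2.4 kcal/mol.

Then the remaining level: in electronic energy in the gas phase, the change from B3LYP-D3(BJ)/def2-SVP to ωB97M-V/def2-TZVP//B3LYP-D3(BJ)/def2-SVP lowers the barrier, counted from the minimum at the reactant end of the path, by 2.0 kcal/mol.

The shifts are down. Now the barriers themselves, in the same order of levels.

For the hydroxyl migration the calculation gives a barrier in electronic energy above the minimum at the reactant end of the path at B3LYP-D3(BJ)/def2-SVP in the gas phase that comes to 22.2 kcal/mol.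

Leaving the dispersion term out, I get a barrier in electronic energy above the minimum at the reactant end of the path at B3LYP/def2-SVP//B3LYP-D3(BJ)/def2-SVP in the gas phase that comes to 22.8 kcal/mol.

The next single point yields a barrier in electronic energy above the minimum at the reactant end of the path at M06-2X/def2-TZVP//B3LYP-D3(BJ)/def2-SVP in the gas phase that comes to 24.6 kcal/mol.

The list closes with a barrier in electronic energy above the minimum at the reactant end of the path at ωB97M-V/def2-TZVP//B3LYP-D3(BJ)/def2-SVP in the gas phase that comes to 20.2 kcal/mol.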